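The bonds to be made and broken are read off the labelled reaction `C[N:2]1[C:8](=[O:4])[C:5](=O)[CH:1]=[C:9]1c1ccc([N+](=O)[O-])cc1>>C/[N:2]=[C:9](\c1ccc([N+](=O)[O-])cc1)[CH:1]=[C:5]=O.[C-:8]#[O+:4]`.

The step drawn here, read from left to right, is a loss of carbon monoxide from a pyrrole-2,3-dione to an imidoylketene.

Which bonds break? N2-C8 breaks and C8-C5 breaks. These are the two ring bonds of C8, the carbon that carries O4. Once both are cut, C8 and O4 stand apart as carbon monoxide, `[C-]#[O+]`, and the other four ring atoms remain joined in one open chain, `C/N=C(/C=C=O)c1ccc([N+](=O)[O-])cc1`.

Does any new bond form? None does. No two atoms that are unconnected in the reactant end up joined in a product, and the whole step is two cuts plus a shift of bond orders.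

Which bonds change their order? N2-C9 rises to a double bond. C5-C1 rises to a double bond. C1-C9 drops to a single bond. C8-O4 is a double bond in the reactant and the triple bond of carbon monoxide in the product. The carbon-oxygen double bond on C5 is drawn the same on both sides of the arrow.

What does the reactant look like around these atoms? Its ring is five-membered, and its atoms run N2, C8, C5, C1, C9 and back to N2. C8 and C5 are neighbouring carbonyl carbons, and C1 and C9 are joined by the ring's double bond.

Which groups sit on the reacting atoms? N2 bears a methyl group. C9 bears a phenyl ring with a nitro group in the para position. C1 bears one hydrogen. All three stay where they are in the open chain.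

How does that chain read, atom by atom? Starting from the methyl group, N2 is doubly bonded to C9, C9 is singly bonded to C1, C1 is doubly bonded to C5, and C5 is doubly bonded to its oxygen.

How far a bond has come means the share that it has made of its change in Wiberg bond order between the path's two ends; energies are electronic, at B3LYP-D3(BJ)/def2-SVP, in the gas phase, counted from the minimum at the reactant end of the path.

The step has a barrier of 44.6 kcal/mol and a reaction energy of +36.8 kcal/mol.

At the saddle point N2-C8 measures 2.09 Å (bond order 0.32) and C8-C5 measures 2.27 Å (bond order 0.24).

There the two breaking bonds have come 72% of their way on the mean; in its class, 49 steps computed alike, the median is 75% and eight of ten lie between 71% and 78%: this step lies at the lower edge of that span, within a point of its end.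

Up to a reaction energy of +39.7 kcal/mol, their median, these steps make up the less uphill half, with saddle points at a median of 73%; the other half at 75%: in this class the bonds have come less far at the saddle points of the less uphill steps; this step is of the less uphill half.

From class to class: of the 87 classes computed alike, the third whose median reaction energies are the most downhill (-107.9 kcal/mol to -31.5 kcal/mol) has its classes' saddle points at a median of 27%, the middle third 39%, the third at the uphill end (-9.5 kcal/mol to +39.7 kcal/mol) 51%; this step's class, at +39.7 kcal/mol, is of the last third; for related steps textbooks know this direction, the more downhill the earlier the saddle point, as the Hammond postulate.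

On a next step of this step's class allow for 4 points to either side of the class's median: eight of ten or more of its steps lie within that; less far the less uphill that next step is. For steps of this kind the more reliable ωB97M-V/def2-TZVP puts the reaction energy about 9 kcal/mol lower than B3LYP-D3(BJ)/def2-SVP does, which would make it about +28 kcal/mol for this step. At ωB97M-V/def2-TZVP the median reaction energy for this step's class would be about +31 kcal/mol in place of +39.7 kcal/mol.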